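The forecaster thought of the acetyl group straight away. I write down what it was looking at: `C/[N+:6]([CH2-:5])=[CH:3]/[C:7](C)=O.C[C:1]#[C:4]CO>>C[N:6]1[CH2:5][C:1](C)=[C:4](CO)[C@H:3]1[C:7](C)=O`.

As drawn, from left to right, this step is a 1,3-dipolar cycloaddition of an azomethine ylide to an alkyne.

I name the two molecules: partner A is `[CH2-:5]/[N+:6](C)=[CH:3]\[C:7](C)=O`, which bears C3, C5, N6 and C7, and partner B is `C[C:1]#[C:4]CO`, which bears C1 and C4. I read partner A atom by atom. N6 carries a methyl group and a formal positive charge. C5 is a bare methylene end with a formal negative charge. C3 holds one hydrogen and the acetyl group, joined through C7. I read partner B the same way. Its triple bond joins C1 and C4. C1 carries a methyl group and C4 a hydroxymethyl group. Two bonds form, C3-C4 and C5-C1. The drawn product is a ring of five atoms. I commit to that reading and follow the forecast.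

The forecaster reasoned that the acetyl group would pull electron density away from C3. It inferred that the nucleophilic character of partner A would then gather on C5. The forecaster judged the triple bond to be nearly symmetric electronically. It assumed that neither alkyne carbon would be strongly activated. The forecaster reasoned that the filled orbital of partner A would meet the empty orbital of the triple bond. The main contact should then be C5 to C1, so C5-C1 should be clearly shorter than C3-C4 at the saddle point. Both new bonds should still be long there. The forecaster expected the saddle point to lie toward the reactant side, with the ring only partly formed. That would make it an early transition state. The forecaster thought partner A would stay reactive despite its acyl group. It expected the unactivated alkyne to be a sluggish partner, and it concluded that these two things would fix the height of the climb from the complex.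

Now I leave the drawing and go to the calculation. The level is ωB97M-V/def2-TZVP//B3LYP-D3(BJ)/def2-SVP in the gas phase, the energies are given in electronic energy and a barrier is counted from the complex of the two partners, unless something else is named.

Height comes first. The calculation gives a 12.5 kcal/mol barrier at ωB97M-V/def2-TZVP//B3LYP-D3(BJ)/def2-SVP in the gas phase, in electronic energy, above the complex of the two partners. The blind forecast of 15.0 kcal/mol for the barrier in electronic energy above the complex of the two partners at ωB97M-V/def2-TZVP//B3LYP-D3(BJ)/def2-SVP in the gas phase lies 2.5 kcal/mol over the calculated value.

For the whole step I note a -66.0 kcal/mol reaction energy at ωB97M-V/def2-TZVP//B3LYP-D3(BJ)/def2-SVP in the gas phase, in electronic energy, between the minima at the two ends of the path.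

What does the climb ask of each partner? The electronic distortion energy of partner B at B3LYP-D3(BJ)/def2-SVP in the gas phase, 10.6 kcal/mol, is larger than that of partner A, 9.3 kcal/mol. Once bent, the two meet with an electronic interaction energy of -16.5 kcal/mol between the two distorted partners at the transition state at B3LYP-D3(BJ)/def2-SVP in the gas phase.

I move on to the geometry of the saddle point. The optimised structure has a C3-C4 distance of 2.54 Å at the transition state. The forecast of 2.45 Å for C3-C4 is 0.09 Å shorter than the calculated value and counts as a hit.

The other new bond is my next stop, and there I read a C5-C1 distance of 2.24 Å. The forecast of 2.20 Å for C5-C1 is 0.04 Å shorter than the calculated value and counts as a hit.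

I set both beside the finished ring, which has a C3-C4 distance of 1.51 Å at the product end of the path and a C5-C1 distance of 1.51 Å.

Distances alone leave me short of a measure of bonding, so I fix one. By bond order is meant the Wiberg bond order in the IAO basis, by charge the IAO charge, at B3LYP-D3(BJ)/def2-SVP.

Around the forming bonds, the saddle point has a C4-C1 bond order of 2.49 at the transition state, a C3-C7 bond order of 1.17 and a C5-N6 bond order of 1.38.

How far have the new bonds come? C3-C4 has covered 19% of the way to its product bond order, and C5-C1 has covered 29% of the way to its product bond order. The two forming bonds have made 24% of their change in bond order on average. I check the course of the path as well: along the path the bonds change in one stage.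

That leaves the place of the saddle point on the path. The blind forecast that the transition state would be early holds: the saddle point is early.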